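Six reacting atoms make up the ring in which the bonds change, and that ring stands at the saddle point of this step: `C=[C:5](/[C:3](O)=[CH:8]\O)[C:2](C)(C)[CH3:4]>>C[C:2](C)=[CH2:4].C=[C:5]=[C:3](O)[CH2:8]O`. A class here gathers steps in which the same bonds change; in this step a carbon-hydrogen bond forms, a carbon-carbon bond breaks, a carbon-hydrogen bond breaks, two carbon-carbon single bonds become double bonds and a carbon-carbon double bond becomes a single bond; its fellow members are steps that start from one molecule, from two public data sets, recomputed here. The class takes in which changing bonds share an atom and leaves out all else in a structure; in size the members go up to 10 non-hydrogen atoms.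

What is the reactant? It is a single open-chain molecule, `C=[C:5](/[C:3](O)=[CH:8]\O)[C:2](C)(C)[CH3:4]`, a diene that is also an enediol. C5 carries a methylene end by a double bond and is joined by single bonds to C3 and C2. C3 is joined to C8 by a double bond, and each of these two carbons bears a hydroxyl group. C8 also bears one hydrogen. C2 is a quaternary carbon, the centre of a tert-butyl group on C5. C4 is one of the three methyl carbons of that group, and H4 is one of the three hydrogens on C4.

Which atoms belong to the ring? At the saddle point it holds H4, C4, C2, C5, C3 and C8, in that order, with H4 closing it between C4 and C8.

Which bonds change? The C4-H4 bond breaks and the C8-H4 bond forms. The C2-C5 bond breaks, and this carbon-carbon cleavage divides the molecule in two. C2-C4 rises to a double bond, and C3-C5 rises to a double bond. C3-C8 drops to a single bond.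

What is new in the products? One is isobutene, `[CH2:4]=[C:2](C)C`. The other is an allene, `C=[C:5]=[C:3](O)[CH2:8]O`, with C5 as its central carbon. C8 now bears two hydrogens, the former H4 among them, and its hydroxyl group.

Measured from the minimum at the reactant end of the path, the two barriers share one level, B3LYP-D3(BJ)/def2-SVP, which also gave geometries and harmonic frequencies; the gas counts as ideal, 1 atm, 298.15 K; in this class one molecule passes through the saddle point. The Gibbs free energy of activation is the electronic barrier plus the changes in zero-point energy and thermal enthalpy, plus the entropy term, which is minus the temperature times the change in entropy. For this step the calculation gives 68.1 kcal/mol in electronic energy and 62.6 kcal/mol in free energy: its correction is -5.5 kcal/mol. Taken alone the entropy term amounts to -0.7 kcal/mol; with one molecule, translation is kept and rotation nearly so, and what changes is vibration. Four in five of 41 counted steps of the class show a correction from -5.4 kcal/mol to -2.7 kcal/mol, median -3.9 kcal/mol; this step's correction lies under that range. A margin of 1.5 kcal/mol around the electronic barrier less 3.9 kcal/mol took in at least four in five of these steps: keep it for a further step. Here: 64.2 kcal/mol with the median correction, 62.6 kcal/mol by the calculation: 1.6 kcal/mol apart, outside the margin.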